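`C[C:2](C)=[O+:7][O-:6].FC(F)(F)C1([OH:1])CCCC1`

Two bonds have to be made, C2-O1 and O6-H1, and one has to be broken, O1-H1, in this reaction: `C[C:2](C)=[O+:7][O-:6].FC(F)(F)C1([OH:1])CCCC1>>C[C:2](C)([O:7][OH:6])[O:1]C1(C(F)(F)F)CCCC1`. The step drawn here, read from left to right, is an addition of the O-H bond of a single water or alcohol molecule across a carbonyl oxide, computed in the gas phase.

Take the left side of the drawing. The carbonyl oxide has C2 carrying two methyl groups and a double bond to O7. O7 bears the formal plus charge and is joined to O6, which bears the formal minus charge. The alcohol has O1 on a carbon of a five-membered ring, and that ring carbon also carries a trifluoromethyl group. H1 sits on O1.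

Now the right side. The former H1 sits on O6, O1 is joined to C2, and C2-O7 drops to a single bond. C2 now has four neighbours: two methyl carbons, O7 and O1. O7 and O6 stay joined to each other, and the formal charges are gone. No bond of the ring or of the trifluoromethyl group is drawn as changing, so the work of this step falls on H1, O1, O6, C2 and O7.

For the numbers that come, the level is B3LYP-D3(BJ)/def2-SVP in the gas phase, the energies are given in electronic energy and a barrier is counted from the complex of the two partners, unless something else is named. For the bonds, bond orders are Wiberg bond orders in the IAO basis and charges are IAO charges.

The atoms to watch are H1, O1, O6 and C2. 1% of the way along the stretch of the path in which the bonds change, the electronic energy at B3LYP-D3(BJ)/def2-SVP in the gas phase lies 9.0 kcal/mol above the complex of the two partners; C2-O1 measures 2.34 Å (bond order 0.08), O6-H1 measures 1.60 Å (0.18), O1-H1 measures 1.01 Å (0.70).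

Where does the transition state lie? The transition state is reached at 29% of the stretch of the path in which the bonds change. The calculation gives a barrier that comes to 13.7 kcal/mol above the complex of the two partners, in electronic energy at B3LYP-D3(BJ)/def2-SVP in the gas phase. Beside it stands a barrier that comes to 14.1 kcal/mol above the complex of the two partners, in electronic energy at ωB97M-V/def2-TZVP//B3LYP-D3(BJ)/def2-SVP in the gas phase.

And how far have the three forming and breaking bonds come there? Early or late is judged here by the bond orders: on average the three forming and breaking bonds have come 36% of their way at the transition state (early under 40%, late over 60%), which makes it early; the place on the way, in per cent of the stretch, is a second measure.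

How do O6-H1 and O1-H1 stand relative to each other at that point? At the transition state, O6-H1 and O1-H1 are about equally far along.

Do these two bonds change one after the other, or together? Along the path O6-H1 and O1-H1 change together.

By what point on the path has each of the three bonds made half of its change? O6-H1 has made half of its change by 31% of the stretch of the path in which the bonds change; O1-H1 has made half of its change by 31% of that stretch; C2-O1 has made half of its change by 42% of that stretch. The path runs in one stage.

Now the same three bonds, C2-O1, O6-H1 and O1-H1, near the close of the stretch. 95% of the way along the stretch of the path in which the bonds change, the electronic energy at B3LYP-D3(BJ)/def2-SVP in the gas phase lies 9.1 kcal/mol below the complex of the two partners; C2-O1 measures 1.49 Å (bond order 0.87), O6-H1 measures 0.98 Å (0.80), O1-H1 measures 1.85 Å (0.07). From the point at 95% of that stretch the energy has 6.5 kcal/mol yet to fall to the minimum at the product end of the path. The calculation puts the step at a -15.6 kcal/mol reaction energy between the minima at the two ends of the path, in electronic energy at B3LYP-D3(BJ)/def2-SVP in the gas phase.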